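`[RhH:1]<-1(<-[C-]#[O+])(<-[P](C2CCCCC2)(C2CCCCC2)C2CCCCC2)(<-[C-:3]#[O+])<-[CH:4](=[CH2:5]1)CC(/C=C1\[C@@H](CCC1=O)C(=C)C)(C)C`

On both sides of the step the five-membered ring ketone, its exocyclic alkene, its isopropenyl group and the carbon bearing a pair of methyl groups stay untouched, and the phosphine, both carbonyls and the link Rh1-C4 also survive. The step is `[RhH:1]<-1(<-[C-]#[O+])(<-[P](C2CCCCC2)(C2CCCCC2)C2CCCCC2)(<-[C-:3]#[O+])<-[CH:4](=[CH2:5]1)CC(/C=C1\[C@@H](CCC1=O)C(=C)C)(C)C>>[Rh:1](<-[C-]#[O+])([C@@H:4](CC(C)(C)/C=C1\[C@H](C(C)=C)CCC1=O)[CH3:5])(<-[P](C1CCCCC1)(C1CCCCC1)C1CCCCC1)<-[C-:3]#[O+]`. The step is a hydride shift from rhodium to the end carbon of a bound alkene. As drawn, C5-H1 forms, and Rh1-H1 and Rh1-C5 break. The coordinates and energies were computed with OrbMol v2, which is a neural network potential. In the starting complex Rh1 holds tricyclohexylphosphine and two carbon monoxide ligands, and H1 and the side-on alkene C4-C5 complete the set around the metal. The ring ketone sits well along the chain from C4, past a methylene and the carbon with its methyl groups. At the end Rh1 holds the alkyl carbon C4, the phosphine and both carbonyls, and C5 has become a methyl group.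

A blind forecaster was given a note on the starting form, the drawing and the kind of step, and no number. It took the start for a crowded, electron-saturated metal centre whose alkene had to turn until C5 eclipsed H1, at a cost in barrier, as the metal's hold on the alkene weakened and the substituted end swung toward the cyclohexyl groups and a carbonyl. It judged the hydride transfer itself easy, the rhodium hydride being in its view strongly polarised (probably a mistake, as such a bond is largely covalent and only weakly polar) and C4 staying bound throughout. Placing the metal on the branched carbon C4, near a quaternary centre, looked less comfortable than the linear route, and it set the barrier somewhat above that of a simple terminal insertion. For the end it pictured an electron-poorer secondary alkyl, perhaps with a weak contact from the new methyl group. Trading a metal-hydrogen bond and a weakened pi bond for a carbon-hydrogen bond and a metal-carbon bond, with crowding relieved, pulled downhill, while the weak secondary metal-alkyl bond and the lost electron count pulled back, which left the step slightly downhill. It placed the saddle point early to middling, with Rh1-H1 only slightly stretched and C5-H1 still long.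

The calculation answers this forecast point by point. One arrangement of the ligands was computed. At the start the alkene lies across the line from Rh1 to H1, so its turn is part of the climb. OrbMol v2 was fitted to ωB97M-V/def2-TZVPD, and a small network taught at this level on like steps corrected its electronic energies. Electronic energies contain no zero-point energy, and a hydrogen moves in this step. The scale is gas-phase electronic energy, from the first minimum. The step takes a climb of 10.4 kcal/mol to the saddle point. The path was traced from a single starting conformer. On the barrier the forecaster offered 12.0 kcal/mol, which is 1.6 kcal/mol too high. The second minimum sits 6.9 kcal/mol below the first, which leaves an activation barrier of 17.3 kcal/mol for the way back. On the end minus the start the forecaster named -2.0 kcal/mol, which is 4.9 kcal/mol too high.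

The geometry comes next, following H1 first and then the atoms around it. At the start Rh1-H1 is 1.56 Å, at the transition state 1.62 Å, and on Rh1-H1 in the transition structure the forecaster gave 1.65 Å, which is 0.03 Å too long. At the transition state C5-H1 is 1.61 Å, at the end 1.09 Å, and for C5-H1 in the transition structure the forecast came to 1.68 Å, 0.07 Å too long. Rh1-C5 is 2.27 Å at the transition state, and Rh1-C4 is 2.16 Å in the transition state. At the transition state the angle C4-Rh1-H1 comes to 79°, and at the saddle point the angle Rh1-H1-C5 comes to 89°. C4-C5 is 1.38 Å at the start, 1.42 Å at the saddle point and 1.53 Å at the end. At the start Rh1-C3 is 1.93 Å, at the transition state 1.98 Å, at the end 1.89 Å.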